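`CCC(=O)[C:9]([S:1][CH2:2][CH:5]=[CH2:7])=[CH2:6]`

I start with what the drawing gives me. C9 carries three things: the sulfur S1, a double bond to the methylene end C6, and the ketone carbonyl with its ethyl group. S1 also holds C2. C2 is the methylene of an allyl group that runs on through C5 to the end carbon C7.

The step as drawn: `CCC(=O)[C:9]([S:1][CH2:2][CH:5]=[CH2:7])=[CH2:6]>>CCC(=O)[C:9](=[S:1])[CH2:6][CH2:7][CH:5]=[CH2:2]`. The step drawn here, read from left to right, is a Claisen-type [3,3]-sigmatropic rearrangement of an allyl vinyl or allyl aryl ether, sulfide or amine.

Now the bonds. C6-C7 forms. S1-C2 breaks. C9-S1 rises to a double bond, and C6-C9 drops to a single bond. C2-C5 rises to a double bond, and C5-C7 drops to a single bond. At the transition state the reacting atoms form a ring of six atoms, and its shape is a boat.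

What would one expect from the structures alone? The forecaster reasoned that the acyl group on C9 would stabilize the thiocarbonyl character developing there. The forecaster thought the boat would bring C6 and C7 together less favourably than a chair. It guessed one firm figure for the boat barrier. The forecaster thought the bond from sulfur to C2 would be long and weak. It expected S1-C2 to change before C6-C7. The forecaster expected a transition state midway between the two ends, since the bond lost would be weak and the thiocarbonyl product would be only modestly more stable. It expected the whole motion to pass with no intermediate, in one stage.

Now I turn to the calculation, and I fix my terms. Unless something else is named, an energy here is an electronic energy at B3LYP-D3(BJ)/def2-SVP in the gas phase, and a barrier is counted from the minimum at the reactant end of the path. For the bonds, by bond order is meant the Wiberg bond order in the IAO basis.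

I watch C6-C7 and S1-C2 here: 3% into the stretch of the path in which the bonds change, the electronic energy at B3LYP-D3(BJ)/def2-SVP in the gas phase stands at 7.2 kcal/mol above the minimum at the reactant end of the path; C6-C7 is 2.87 Å long (bond order 0.02), S1-C2 is 1.92 Å long (0.89).

Where does the transition state lie? The transition state comes at 54% of the stretch of the path in which the bonds change. As to its position, the blind forecast that the transition state would be central holds: judged by how far the bond changes have come at the transition state, 49% on average (under 40% early, over 60% late), the transition state is central; the per cent of the stretch says where it lies on the way, which is another measure.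

How high is the saddle? The calculation gives a 28.8 kcal/mol barrier in electronic energy above the minimum at the reactant end of the path at ωB97M-V/def2-TZVP//B3LYP-D3(BJ)/def2-SVP in the gas phase. The path itself has a 21.3 kcal/mol barrier in electronic energy above the minimum at the reactant end of the path at B3LYP-D3(BJ)/def2-SVP in the gas phase. The blind forecast of 27.0 kcal/mol for the barrier in electronic energy above the minimum at the reactant end of the path at B3LYP-D3(BJ)/def2-SVP in the gas phase was 5.7 kcal/mol too high.

Do the two bonds change together or one after the other? S1-C2 reaches half of its change at 50% of the stretch of the path in which the bonds change. C6-C7 reaches half of its change at 59% of that stretch. The blind forecast that S1-C2 would change before C6-C7 along the path has the numbers leaning in its favour: they put S1-C2 ahead, though not by enough on every measure for a firm call.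

How many stages does the path have? The forecast that the path would run in one stage holds: the path has a single stage.

I return to C6-C7 and S1-C2: 97% into the stretch of the path in which the bonds change, the electronic energy at B3LYP-D3(BJ)/def2-SVP in the gas phase stands at 5.9 kcal/mol above the minimum at the reactant end of the path; C6-C7 is 1.61 Å long (bond order 0.91), S1-C2 is 2.80 Å long (0.06).

At 97% of that stretch the path is not yet at its end: the energy there lies 10.0 kcal/mol above the minimum at the product end of the path. The step has a reaction energy in electronic energy between the minima at the two ends of the path at B3LYP-D3(BJ)/def2-SVP in the gas phase that comes to -4.1 kcal/mol.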